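Groups on the reacting atoms come straight off the drawing of this step, `C[CH:7]([CH:8]=O)[C:9](=O)[C:2](C)(C)C>>C[C:2](C)(C)[CH:8]=O.C[CH:7]=[C:9]=O`. By its class are meant the steps of two public data sets, computed anew, that share its pattern of bonds formed, broken and changed in order between the same elements. The molecule on the left is a keto aldehyde, `C[CH:7]([CH:8]=O)[C:9](=O)[C:2](C)(C)C`. C7 is its middle carbon: it bears one hydrogen and one methyl group, and it stands between two carbonyl carbons. On one side lies C8, the aldehyde carbon, which bears its own hydrogen and its oxygen. On the other side lies C9, the ketone carbon, which bears its oxygen and is joined to C2. C2 is the quaternary carbon of a tert-butyl group, with three methyl groups on it and no hydrogen. So the four reacting atoms are all carbon, and they lie in a chain: C2, C9, C7, C8. Neither oxygen is among the labelled atoms, and each carbon-oxygen double bond stays as drawn.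

Two bonds break. C2-C9 joins the tert-butyl carbon to the ketone carbon, and C7-C8 joins the aldehyde carbon to the middle carbon. One bond forms: C2-C8, between the two ends of the chain. C7-C9 rises to a double bond. At the saddle point the reacting atoms form a ring of four atoms. Two molecules come out of the step. In pivalaldehyde, `C[C:2](C)(C)[CH:8]=O`, C8 now bears the tert-butyl group where it used to bear C7. In methylketene, `C[CH:7]=[C:9]=O`, C9 is doubly bonded to C7 and to its oxygen, and C7 bears its hydrogen and its methyl group.

On geometries from B3LYP-D3(BJ)/def2-SVP throughout: electronic energies in the gas phase, with barriers from the minimum at the reactant end of the path. This step's barrier reads 87.0 kcal/mol at M06-2X/def2-TZVP and 88.2 kcal/mol at ωB97M-V/def2-TZVP, a move by +1.2 kcal/mol. Among the 413 steps of its class computed alike the median move is +0.6 kcal/mol; between -0.9 kcal/mol and +1.7 kcal/mol lie eight of ten: this step lies inside that span. What to allow for on a next step of this class computed alike: 1.5 kcal/mol around the barrier at M06-2X/def2-TZVP with the class's median added, as in eight of ten or more of these steps. For this step the sum is 87.6 kcal/mol and the barrier at ωB97M-V/def2-TZVP 88.2 kcal/mol: 0.6 kcal/mol apart, within the allowance; taken as it is, the barrier at M06-2X/def2-TZVP misses that at ωB97M-V/def2-TZVP by 1.2 kcal/mol; this step is one of the 413 steps counted.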